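The question is how high the barrier of the step `CCS/[CH:5]=[CH:4]/[CH:8]=[CH2:1].C[C:3]#[C:2]C#N>>CCS[C@H:5]1[CH:4]=[CH:8][CH2:1][C:2](C#N)=[C:3]1C` lies, how long the two forming bonds are at the transition state, and where along the path that transition state stands.

On seeing the structures, the forecaster reasoned that the alkylthio group at C5 should push electrons into the carbon chain and that the cyano group on C2 should pull electrons out of the triple bond. It reasoned that C1 should then be the most nucleophilic end of the chain and that C3 should be the most electrophilic alkyne carbon. The natural pairing would therefore have joined C1 to C3. The forecaster judged the pairing drawn here to be the mismatched one, with C1 meeting the cyano-bearing C2 and C5 meeting the methyl-bearing C3. It concluded that neither new contact should enjoy strong push-pull help, so that charge transfer should be weak and the two bonds should differ only mildly. The forecaster expected C1-C2 to be a little the shorter of the two, because C1 should be the open and most nucleophilic end and sulfur at C5 should stabilise positive charge left on the rest of the chain. It expected C5-C3 to trail slightly, since that contact should bring two substituted carbons together. The forecaster reasoned that bringing two molecules into one transition state should carry an entropic cost and that the mismatch should add to that cost. It expected both forming bonds to have ordinary lengths for such a step, and it expected the transition state to be central.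

As drawn, from left to right, this step is a Diels-Alder reaction with an alkyne as the dienophile. Partner A is `[CH2:1]=[CH:8]/[CH:4]=[CH:5]/SCC`, which bears C1, C4, C5 and C8, and partner B is `C[C:3]#[C:2]C#N`, which bears C2 and C3. In the product as drawn, C1-C2 and C5-C3 are new bonds, C8-C4 rises to a double bond, C2-C3 drops from a triple to a double bond, and C1-C8 and C4-C5 drop to a single bond. The six carbons C1, C8, C4, C5, C3 and C2 make up the new ring.

The answer starts with the geometry of the saddle point. In the calculation the reacting atoms form a ring of six atoms, and the structure has a single imaginary frequency of 434i cm-1. Along the path the bonds change in one stage.

The optimised structure has C1-C2 measuring 2.22 Å at the transition state. The forecast of 2.22 Å for C1-C2 is exactly the calculated value and counts as a hit. The second new contact appears as C5-C3 measuring 2.39 Å. On this distance, the forecast of 2.36 Å for C5-C3 is 0.03 Å shorter than the calculated value and counts as a hit. C1-C2 at the transition state, 2.22 Å, is shorter than C5-C3, 2.39 Å. The finished ring carries C1-C2 measuring 1.51 Å at the product end of the path and C5-C3 measuring 1.51 Å. Then the vibration across the saddle point: of the stretching of the two forming bonds in the imaginary mode, C1-C2 makes up 58%, and of the stretching of the two forming bonds in the imaginary mode, C5-C3 makes up 42%.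

Next comes the bonding, and here by bond order is meant the Wiberg bond order in the IAO basis, by charge the IAO charge, at B3LYP-D3(BJ)/def2-SVP. The new contacts appear as C1-C2 with a bond order of 0.31 at the transition state and C5-C3 with a bond order of 0.27. Along the chain of partner A the saddle point has C8-C4 with a bond order of 1.35, C1-C8 with a bond order of 1.53 and C4-C5 with a bond order of 1.50. The alkyne unit of partner B has C2-C3 with a bond order of 2.30. C1-C2 stands at 31% of its change in bond order, and C5-C3 stands at 26% of its change in bond order. The two forming bonds have made 29% of their change in bond order on average. The blind forecast that the transition state would be central does not hold: this is an early transition state. As for the charge between the two molecules, partner A has given up 0.13 e of charge at the transition state, and partner B has taken up 0.13 e of charge at the transition state.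

That leaves the energies, for which what follows is free energy (low modes after Grimme, 1 atm) at ωB97M-V/def2-TZVP on geometries from B3LYP-D3(BJ)/def2-SVP in the gas phase, with each barrier counted from the separated molecules, wherever nothing else is named. The 16.1 kcal/mol of electronic energy to distort partner A, the 17.8 kcal/mol of electronic energy to distort partner B and the electronic interaction energy of -16.4 kcal/mol between them add up to the barrier of 17.5 kcal/mol in electronic energy above the separated molecules at B3LYP-D3(BJ)/def2-SVP in the gas phase. The electronic distortion energy of partner B at B3LYP-D3(BJ)/def2-SVP in the gas phase, 17.8 kcal/mol, is larger than that of partner A, 16.1 kcal/mol. For the step as a whole the calculation finds a reaction energy that comes to -44.8 kcal/mol between the separate, relaxed molecules of the two sides, in free energy (low modes after Grimme, 1 atm) at ωB97M-V/def2-TZVP//B3LYP-D3(BJ)/def2-SVP in the gas phase. The height asked for in the question is a 37.0 kcal/mol barrier above the separated molecules, in free energy (low modes after Grimme, 1 atm) at ωB97M-V/def2-TZVP//B3LYP-D3(BJ)/def2-SVP in the gas phase; the blind forecast of 28.0 kcal/mol for the barrier in free energy (low modes after Grimme, 1 atm) above the separated molecules at ωB97M-V/def2-TZVP//B3LYP-D3(BJ)/def2-SVP in the gas phase lies 9.0 kcal/mol under the calculated value.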